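`C=C/[CH:9]=[CH:1]\[CH:4]=[CH:5]/[CH2:3]C1CCC1>>C=C[CH2:9]/[CH:1]=[CH:4]\[CH:5]=[CH:3]\C1CCC1`

`C=C/[CH:9]=[CH:1]\[CH:4]=[CH:5]/[CH2:3]c1ccco1>>C=C[CH2:9]/[CH:1]=[CH:4]\[CH:5]=[CH:3]\c1ccco1`

As drawn, from left to right, either reaction is a [1,5]-sigmatropic hydrogen shift.

The two structures differ at a single place: the cyclobutyl member carries a cyclobutyl group on C3, and the 2-furyl member carries a 2-furyl group there. The cyclobutyl group is a saturated ring of four carbons. The 2-furyl group is a ring of five atoms, four carbons and one oxygen, joined to C3 through the ring carbon next to that oxygen. The rest of the reactant is common to both members: an open chain of seven carbons with three double bonds in alternation, namely the vinyl group on C9, C1-C9 and C5-C4. C3 is a saturated carbon bonded to C5, H3, a second hydrogen and the varied group. In both reactions the H3-C9 bond forms and the H3-C3 bond breaks, which carries H3 from one end of the five-carbon stretch C3, C5, C4, C1, C9 to the other. C3-C5 and C4-C1 each rise to a double bond, and C5-C4 and C1-C9 each drop to a single bond. The varied group therefore stands directly on C3, an atom that loses a bond. The products are open-chain trienes in which the methylene carbon C9 separates the vinyl group from a diene that ends at C3 with the varied group.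

A barrier means, for both members, the height above the reactant at its lowest located minimum; one set of geometries, from B3LYP-D3(BJ)/def2-SVP, serves both levels; every barrier below is an electronic energy in the gas phase; gaps of 1.0 kcal/mol or less are left uncalled.

The cyclobutyl member's barrier stands at 39.7 kcal/mol and the 2-furyl member's at 35.2 kcal/mol at B3LYP-D3(BJ)/def2-SVP: the two lie 4.5 kcal/mol apart, and the 2-furyl member has the lower barrier.

At ωB97M-V/def2-TZVP the barrier is 41.9 kcal/mol for the cyclobutyl member and 39.1 kcal/mol for the 2-furyl member, a gap of 2.8 kcal/mol with the 2-furyl member as the lower.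

Set against B3LYP-D3(BJ)/def2-SVP, ωB97M-V/def2-TZVP moves the cyclobutyl member's barrier by +2.2 kcal/mol and the 2-furyl member's by +3.9 kcal/mol; taken as the 2-furyl member's barrier less the cyclobutyl member's, the gap is -4.5 kcal/mol at B3LYP-D3(BJ)/def2-SVP and -2.8 kcal/mol at ωB97M-V/def2-TZVP, a move of 1.7 kcal/mol.

With 243 pairs of 139 reactions of this class counted, a single barrier moves by a median of 2.5 kcal/mol, the gap of a pair by a median of 0.6 kcal/mol, signs left aside; eight of ten gaps stay within 1.0 kcal/mol; where the gap is called at B3LYP-D3(BJ)/def2-SVP, in 113 pairs, the order holds at ωB97M-V/def2-TZVP in 89, turns in none and is too close to call in 24; the class's count takes in this pair too.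

If a further pair of this class is in question, what the gap is at B3LYP-D3(BJ)/def2-SVP serves as the estimate at ωB97M-V/def2-TZVP, and eight of ten stay within 1.0 kcal/mol of that; against a gap's 0.6 kcal/mol, a barrier's own median move is 2.5 kcal/mol: twice as much or more; what is counted is what the change of level does to a pair's gap, not the error of either level.

For this pair the gap's move is 1.7 kcal/mol: beyond the 1.0 kcal/mol that covers eight cases of ten; the 2-furyl member has the lower barrier at B3LYP-D3(BJ)/def2-SVP and at ωB97M-V/def2-TZVP alike: the order holds.

How often such an estimate holds was counted on some computed cases of the class; for further cases it may hold less often.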